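`C1CC1[N+:5](=[CH2:7])[O-:1].FC(F)[C:3]1=[CH:8]CCC1`

I start with what sits where. C7 is a methylene end with two hydrogens, bound to N5. N5 also holds O1 and a cyclopropyl group. C3 carries the difluoromethyl group. C8, its neighbour in the five-membered ring, carries one hydrogen. Here is the whole step: `C1CC1[N+:5](=[CH2:7])[O-:1].FC(F)[C:3]1=[CH:8]CCC1>>FC(F)[C@@:3]12CCC[C@@H:8]1[CH2:7][N:5](C1CC1)[O:1]2`.

The step drawn here, read from left to right, is a 1,3-dipolar cycloaddition of a nitrone to an alkene. The group on the reacting carbon of the ring sits under the dipole's middle atom, and the ring that holds the reacting double bond points away from that atom.

I do the bookkeeping next. C7-C8 forms. O1-C3 forms. C7-N5 drops to a single bond. C8-C3 drops to a single bond. The new ring holds O1, N5, C7, C8 and C3, so it has five atoms and shares C3 and C8 with the old ring.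

What should the climb cost? The forecaster reasoned that the open methylene end would keep the barrier low. It expected the substituted C3 to add some cost, because that carbon would have to pyramidalize. It expected a barrier above that of a terminal alkene.

And what should the step release? The forecaster argued that trading a carbon-carbon pi bond and the weak nitrone pi system for two sigma bonds should run downhill. It expected the new ring and the lost charge separation to pay some of that back, but it was mistaken to count the second as a cost, since losing charge separation normally favours the product.

Now I need a frame for the energies. The setting, unless another is named: electronic energy, ωB97M-V/def2-TZVP//B3LYP-D3(BJ)/def2-SVP, the gas phase, with a barrier measured from the separated molecules.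

For this saddle point the calculation arrives at a barrier that comes to 12.4 kcal/mol above the separated molecules, in electronic energy at ωB97M-V/def2-TZVP//B3LYP-D3(BJ)/def2-SVP in the gas phase. The blind forecast of 17.0 kcal/mol for the barrier in electronic energy above the separated molecules at ωB97M-V/def2-TZVP//B3LYP-D3(BJ)/def2-SVP in the gas phase turned out 4.6 kcal/mol too high.

Next comes the starting point of the count. I have used the separated molecules so far. The two partners can also sit together as a complex, and I can count from there. That zero brings a barrier that comes to 16.0 kcal/mol above the complex of the two partners, in electronic energy at ωB97M-V/def2-TZVP//B3LYP-D3(BJ)/def2-SVP in the gas phase. Counted from the complex of the two partners the barrier in electronic energy at B3LYP-D3(BJ)/def2-SVP in the gas phase is 6.3 kcal/mol higher than counted from the separated molecules. One caution: in a basis of this size each partner borrows the other's basis functions once the two are close, which lowers the complex and the transition state by a few kcal/mol against the separated molecules (basis-set superposition).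

Enough on zeros. I keep the structures fixed and swap the level. Level after level on the same structures (the saddle point and the minima on both sides, from B3LYP-D3(BJ)/def2-SVP), the barrier in electronic energy above the separated molecules in the gas phase reads 6.4 kcal/mol at B3LYP-D3(BJ)/def2-SVP, 16.0 kcal/mol at B3LYP/6-31G(d), 6.3 kcal/mol at B3LYP-D3(BJ)/6-31G(d), 11.0 kcal/mol at M06-2X/6-311+G(d,p) and 12.4 kcal/mol at ωB97M-V/def2-TZVP.

I take the three shifts in turn. First, with B3LYP-D3(BJ)/def2-SVP as the reference, B3LYP/6-31G(d)//B3LYP-D3(BJ)/def2-SVP gives a barrier, counted from the separated molecules, that is 9.6 kcal/mol higher, in electronic energy in the gas phase. Second, with B3LYP-D3(BJ)/def2-SVP as the reference, B3LYP-D3(BJ)/6-31G(d)//B3LYP-D3(BJ)/def2-SVP moves the barrier, counted from the separated molecules, by no more than 0.1 kcal/mol, in electronic energy in the gas phase: the two values count as about the same. Third, with B3LYP-D3(BJ)/def2-SVP as the reference, M06-2X/6-311+G(d,p)//B3LYP-D3(BJ)/def2-SVP gives a barrier, counted from the separated molecules, that is 4.6 kcal/mol higher, in electronic energy in the gas phase.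

Where does the step lead? The two sides show a -40.8 kcal/mol reaction energy between the separate, relaxed molecules of the two sides, in electronic energy at ωB97M-V/def2-TZVP//B3LYP-D3(BJ)/def2-SVP in the gas phase. The blind forecast of -32.0 kcal/mol for the reaction energy in electronic energy between the separate, relaxed molecules of the two sides at ωB97M-V/def2-TZVP//B3LYP-D3(BJ)/def2-SVP in the gas phase turned out 8.8 kcal/mol too high. The path ends on a -30.2 kcal/mol reaction energy between the minima at the two ends of the path, in electronic energy at ωB97M-V/def2-TZVP//B3LYP-D3(BJ)/def2-SVP in the gas phase. The path also carries a -24.6 kcal/mol reaction energy between the minima at the two ends of the path, in electronic energy at B3LYP-D3(BJ)/def2-SVP in the gas phase.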